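`C1CC1[N+:5](=[CH2:3])[O-:4].COC[C:6]#[CH:9]>>COC[C:6]1=[CH:9][O:4][N:5](C2CC2)[CH2:3]1`

`C=CC[N+:5](=[CH2:3])[O-:4].COC[C:6]#[CH:9]>>C=CC[N:5]1[CH2:3][C:6](COC)=[CH:9][O:4]1`

The two reactions shown share their class: either one, taken from left to right as drawn, is a 1,3-dipolar cycloaddition of a nitrone to an alkyne.

Both reactions use the same alkyne, a terminal one with a methoxymethyl group on C6 and a hydrogen on C9, and both use a nitrone with a methylene end at C3, a positive formal charge on N5 and a negative one on O4. Each left-hand side is two separate molecules, that alkyne and the nitrone. Each right-hand side is a single neutral molecule built around a five-membered ring. That ring runs from O4 to N5, on to C3, C6 and C9, and back to O4. The right-hand side has two bonds that the left-hand side lacks: C3-C6 and O4-C9. C3-N5 drops to a single bond, and C6-C9, drawn triple on the left, is drawn double on the right. No pair of atoms bonded on the left comes apart on the right. The one group that changes is the group on N5. In the cyclopropyl member it is a cyclopropyl ring, joined to N5 through one ring carbon. In the allyl member it is an allyl group, joined to N5 through its methylene carbon, with its carbon-carbon double bond further off. On both sides of each reaction, that group sits directly on N5, an atom whose bonds change.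

Structures are not part of the comparison: reactants and products are the gas-phase ones in both media; the reaction energies compared are electronic ones, from the single level B3LYP-D3(BJ)/def2-SVP; for both members the reaction energy is taken between the separate, relaxed molecules of the two sides, right-hand side less left-hand side; a difference of 1.0 kcal/mol or less is too close to call; above that, the lower reaction energy is the more negative or less positive one.

The reaction energies in the gas phase are -51.5 kcal/mol (the cyclopropyl member) and -52.8 kcal/mol (the allyl member); the difference comes to 1.3 kcal/mol, and the lower value belongs to the allyl member.

Taken in a conductor-like polarizable continuum model of toluene, the reaction energy is -49.2 kcal/mol in the cyclopropyl member's case and -50.1 kcal/mol in the allyl member's: too close to call, the difference being 0.9 kcal/mol.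

On paper, the allyl member's reaction forwards and the cyclopropyl member's backwards add up to an exchange, whose energy is the allyl member's reaction energy less the cyclopropyl member's.

On going from the gas phase to the conductor-like model of toluene the reaction energy of the cyclopropyl member shifts by +2.3 kcal/mol, the one of the allyl member by +2.7 kcal/mol: the difference goes from -1.3 kcal/mol to -0.9 kcal/mol, a change of 0.4 kcal/mol.

For 301 pairs from 307 reactions of the class, one reaction energy shifts by 2.9 kcal/mol and a pair's difference by 0.2 kcal/mol (median sizes); in eight pairs out of ten the difference changes by 0.5 kcal/mol at most; of 193 pairs with a lower member in the gas phase, that member is still the lower in the conductor-like model of toluene in 183, the other one in none, and the call is too close in 10; that count includes this pair.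

Looking ahead to the next pair of this class, carry the difference in the gas phase over unchanged; eight times out of ten the difference in the conductor-like model of toluene lies within 0.5 kcal/mol of that; in 183 of the 193 ranked pairs the lower member stays the same; one reaction energy alone shifts by 2.9 kcal/mol in the median, at least double the 0.2 kcal/mol of a difference; the counts compare one setting with the other and give no verdict on the continuum model.

This pair: a change of 0.4 kcal/mol in the difference, within the 0.5 kcal/mol that covers eight pairs in ten; the ranking that can be given in the gas phase, with the allyl member lower, is too close to call in the conductor-like model of toluene.

How often such an estimate holds was counted on some computed cases of the class; for further cases it may hold less often.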